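On seeing `[CH:2]#[N+:9][CH2-:8].FC(F)C[C:1]#[CH:7]>>FC(F)C[C:1]1=[CH:7][CH2:8][N:9]=[CH:2]1`, the forecaster thought that the two new bonds would form to different degrees at the transition state. The step drawn here, read from left to right, is a 1,3-dipolar cycloaddition of a nitrile ylide to an alkyne. Partner A is `[CH:2]#[N+:9][CH2-:8]`, which bears C2, C8 and N9, and partner B is `[CH:7]#[C:1]CC(F)F`, which bears C1 and C7. C1 bears the difluoroethyl group, and C7 bears a hydrogen. Two bonds form, C2-C1 and C8-C7. The product, `FC(F)CC1=CCN=C1`, holds a five-membered ring as drawn.

Which of the two new bonds should run ahead? The forecaster pictured partner A as strongly nucleophilic and electron-rich, but was probably mistaken in putting its largest occupied-orbital weight on C8 rather than on the nitrile carbon C2. It judged partner B to be a weak acceptor. The forecaster reasoned that the difluoroethyl group would act only inductively, from one saturated carbon away. That pull should leave C7 as the slightly more exposed electrophilic site. The pairing of C8 with C7 was thought to lead the bonding. The forecaster concluded that C8-C7 would be the shorter distance at the transition state, and that C2-C1 would lag as the longer one.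

How far along the path should the transition state lie? The forecaster expected both distances to stay long next to finished single bonds. It reasoned that the alkyne would be only mildly bent. A ring closure from so high-energy a reagent should also be very exothermic. The forecaster concluded that the transition state would be early.

How high should the barrier be? The forecaster reasoned that so reactive a partner A would meet a small electronic barrier. It thought that free energy would add the cost of bringing two molecules together and freezing their relative motion. The forecaster concluded that these two parts would make up the free-energy barrier.

What does the calculation find at the saddle point? The path runs in one stage, and the saddle point has a single imaginary frequency of 410i cm-1.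

How long are the two new contacts there? C2 is the carbon of partner A bonded to N9, and C1 is the alkyne carbon with the difluoroethyl group. The path ends with C2-C1 at 1.48 Å at the product end of the path, and the optimised saddle point has C2-C1 at 2.45 Å at the transition state. The forecast of 2.55 Å for C2-C1 was 0.10 Å too long, which counts as a hit.

C8 is the methylene end of partner A, and C7 is the alkyne carbon that carries a hydrogen. The path ends with C8-C7 at 1.50 Å at the product end of the path, and the computed saddle point has C8-C7 at 2.44 Å at the transition state. The forecast of 2.25 Å for C8-C7 was 0.19 Å too short. C2-C1 at the transition state, 2.45 Å, and C8-C7, 2.44 Å, are about the same.

How is the motion across the saddle point shared? C2-C1 makes up 45% of the stretching of the two forming bonds in the imaginary mode, and C8-C7 makes up 55% of the stretching of the two forming bonds in the imaginary mode.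

The next question needs a scale. Charges are IAO charges and bond orders are Wiberg bond orders in the IAO basis, at B3LYP-D3(BJ)/def2-SVP. How far have the bonds come? The saddle point has a C2-C1 bond order of 0.21 at the transition state and a C8-C7 bond order of 0.22. The bond order of C2-C1 at the transition state, 0.21, and that of C8-C7, 0.22, are about the same. The two new bonds have thus formed more evenly than the forecaster expected. The bonds already present in the partners stand beside these, with a C1-C7 bond order of 2.64 at the transition state and an N9-C8 bond order of 1.48. C2-C1 has covered 19% of the way to its product bond order, and C8-C7 has covered 21% of the way to its product bond order. On average the two forming bonds stand at 20% of their change in bond order. The blind forecast that the transition state would be early holds: the transition state is early.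

Has charge moved between the partners by this point? Partner A has given up 0.10 e of charge at the transition state, and partner B has taken up 0.10 e of charge at the transition state. The carbon C2 shows -0.21 e on C2 at the reactant end of the path beside -0.13 e on C2 at the transition state. The methylene carbon C8 shows -0.28 e on C8 at the reactant end of the path beside -0.22 e on C8 at the transition state.

Energies come next. Energies are given in free energy (low modes after Grimme, 1 atm) at ωB97M-V/def2-TZVP//B3LYP-D3(BJ)/def2-SVP in the gas phase, unless something else is named, and a barrier is counted from the separated molecules. Between the two ends of the step stands a -76.5 kcal/mol reaction energy in free energy (low modes after Grimme, 1 atm) between the separate, relaxed molecules of the two sides at ωB97M-V/def2-TZVP//B3LYP-D3(BJ)/def2-SVP in the gas phase.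

What does it cost to reach the saddle point? The geometry there calls for 10.1 kcal/mol of electronic energy to distort partner A into its transition-state shape at B3LYP-D3(BJ)/def2-SVP in the gas phase. It also calls for 6.9 kcal/mol of electronic energy to distort partner B into its transition-state shape at B3LYP-D3(BJ)/def2-SVP in the gas phase. The electronic distortion energy of partner B at B3LYP-D3(BJ)/def2-SVP in the gas phase, 6.9 kcal/mol, is smaller than that of partner A, 10.1 kcal/mol. The contact between the partners brings an electronic interaction energy of -10.9 kcal/mol between the two distorted partners at the transition state at B3LYP-D3(BJ)/def2-SVP in the gas phase. The 10.1 kcal/mol of electronic energy to distort partner A, the 6.9 kcal/mol of electronic energy to distort partner B and the electronic interaction energy of -10.9 kcal/mol between them add up to the barrier of 6.1 kcal/mol in electronic energy above the separated molecules at B3LYP-D3(BJ)/def2-SVP in the gas phase.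

The last question is the height of the climb. The calculation gives a barrier of 20.9 kcal/mol in free energy (low modes after Grimme, 1 atm) above the separated molecules at ωB97M-V/def2-TZVP//B3LYP-D3(BJ)/def2-SVP in the gas phase. The blind forecast of 18.0 kcal/mol for the barrier in free energy (low modes after Grimme, 1 atm) above the separated molecules at ωB97M-V/def2-TZVP//B3LYP-D3(BJ)/def2-SVP in the gas phase was 2.9 kcal/mol too low.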